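In `[N-:4]=[N+:9]=[O:7].Fc1ccc(C[C:1]#[CH:5])cc1>>Fc1ccc(C[c:1]2[n:4][n:9][o:7][cH:5]2)cc1` I have two bonds to make, N4-C1 and O7-C5, and none drawn to break outright. N4 is the terminal nitrogen, the one with the formal negative charge. N9 is the central nitrogen, with the formal positive charge. O7 is the oxygen at the other end of that chain. C1 is the inner alkyne carbon, the one carrying the methylene link to the fluorinated benzene ring. C5 is the terminal alkyne carbon, and it bears the hydrogen. So the two ends of the chain go onto the two alkyne carbons. O7-N9, N9-N4 and C5-C1 stay in place as links of the product ring. The step drawn here, read from left to right, is a 1,3-dipolar cycloaddition of nitrous oxide to an alkyne.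

At the saddle point the reacting atoms form a ring of five atoms. I take that saddle point and the minima on both sides as optimised at B3LYP-D3(BJ)/def2-SVP in gas phase. Every other level is a single point on those geometries. So I have three questions. How high is the barrier at each level? What reaction energy does each level give? How large is each shift against the geometry's own level?

I fix my terms now: the level is B3LYP-D3(BJ)/def2-SVP in the gas phase, the energies are given in electronic energy and a barrier is counted from the separated molecules, unless something else is named. I start with the level that found the geometry. The calculation gives a 22.9 kcal/mol barrier in electronic energy above the separated molecules at B3LYP-D3(BJ)/def2-SVP in the gas phase. Next I keep the basis set, and on those geometries I find a 27.0 kcal/mol barrier in electronic energy above the separated molecules at B3LYP/def2-SVP//B3LYP-D3(BJ)/def2-SVP in the gas phase. Then I change the basis set alone and find a 26.0 kcal/mol barrier in electronic energy above the separated molecules at B3LYP-D3(BJ)/def2-TZVP//B3LYP-D3(BJ)/def2-SVP in the gas phase. The next level has a functional and a basis set of its own, and there I have a 26.5 kcal/mol barrier in electronic energy above the separated molecules at M06-2X/6-31G(d)//B3LYP-D3(BJ)/def2-SVP in the gas phase. The remaining level comes out with a 30.8 kcal/mol barrier in electronic energy above the separated molecules at ωB97X-D/def2-TZVP//B3LYP-D3(BJ)/def2-SVP in the gas phase.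

Now the two ends of the step, with the product on one side and the two reactants on the other. I keep the same order of levels. I begin with a reaction energy that comes to -45.8 kcal/mol in electronic energy between the separate, relaxed molecules of the two sides at B3LYP-D3(BJ)/def2-SVP in the gas phase. Then I write down a reaction energy that comes to -41.4 kcal/mol in electronic energy between the separate, relaxed molecules of the two sides at B3LYP/def2-SVP//B3LYP-D3(BJ)/def2-SVP in the gas phase. The basis-set change brings me to a reaction energy that comes to -40.4 kcal/mol in electronic energy between the separate, relaxed molecules of the two sides at B3LYP-D3(BJ)/def2-TZVP//B3LYP-D3(BJ)/def2-SVP in the gas phase. After that I note a reaction energy that comes to -52.6 kcal/mol in electronic energy between the separate, relaxed molecules of the two sides at M06-2X/6-31G(d)//B3LYP-D3(BJ)/def2-SVP in the gas phase. I close this round with a reaction energy that comes to -44.1 kcal/mol in electronic energy between the separate, relaxed molecules of the two sides at ωB97X-D/def2-TZVP//B3LYP-D3(BJ)/def2-SVP in the gas phase.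

Now the shifts of the barrier, level by level, in the same order. For the first level on those geometries, set against B3LYP-D3(BJ)/def2-SVP, B3LYP/def2-SVP//B3LYP-D3(BJ)/def2-SVP raises the barrier, counted from the separated molecules, by 4.1 kcal/mol; both barriers are in electronic energy in the gas phase. I turn to the basis-set change: set against B3LYP-D3(BJ)/def2-SVP, B3LYP-D3(BJ)/def2-TZVP//B3LYP-D3(BJ)/def2-SVP raises the barrier, counted from the separated molecules, by 3.1 kcal/mol; both barriers are in electronic energy in the gas phase. For the third level on those geometries, set against B3LYP-D3(BJ)/def2-SVP, M06-2X/6-31G(d)//B3LYP-D3(BJ)/def2-SVP raises the barrier, counted from the separated molecules, by 3.6 kcal/mol; both barriers are in electronic energy in the gas phase. And for the remaining level, set against B3LYP-D3(BJ)/def2-SVP, ωB97X-D/def2-TZVP//B3LYP-D3(BJ)/def2-SVP raises the barrier, counted from the separated molecules, by 7.9 kcal/mol; both barriers are in electronic energy in the gas phase.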